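At the reactant end of the path two species stand side by side: the formate anion `O=[CH:5][O-:9]` and fluoroethane `C[CH2:6][F:1]`. In the anion, O9 carries the formal negative charge and is bonded to the formyl carbon C5, which also holds a doubly bonded oxygen. In fluoroethane, the methylene carbon C6 is bonded to a methyl group, to two hydrogen atoms and to F1. The products are ethyl formate `C[CH2:6][O:9][CH:5]=O` and free fluoride `[F-:1]`. Reading one side against the other shows what has to happen. A new bond, O9-C6, forms between the anionic oxygen and the methylene carbon. The bond C6-F1 breaks, and the negative charge ends on the departing fluorine. The methyl group, the hydrogens on C6 and the formyl hydrogen keep their places in the drawn structures.

Three questions are open. How high does the energy go on the way? Where on the path does the transition state lie? Do the two bonds at C6 change in step, or one after the other?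

Two conventions are needed to follow the path. On the language of bonding, by bond order is meant the Wiberg bond order in the IAO basis, by charge the IAO charge. On the energies, unless something else is named, an energy here is an electronic energy at B3LYP-D3(BJ)/ma-def2-SVP (with p functions on hydrogen) in a conductor-like polarizable continuum model of acetonitrile, and a barrier is counted from the complex of the two partners; the geometries were optimised in that medium too.

The place to start is the point where the stretch of bond change opens, and the things to look at there are the distance from O9 to C6 and the state of the bond to fluorine. In the calculation, at 2% of the stretch of the path in which the bonds change the electronic energy at B3LYP-D3(BJ)/ma-def2-SVP (with p functions on hydrogen) in a conductor-like polarizable continuum model of acetonitrile is 10.5 kcal/mol above the complex of the two partners, with O9-C6 at 2.47 Å (bond order 0.04), C6-F1 at 1.48 Å (0.77).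

Next comes the top of the profile. The computed path passes over a 27.1 kcal/mol barrier in electronic energy above the complex of the two partners at B3LYP-D3(BJ)/ma-def2-SVP (with p functions on hydrogen) in a conductor-like polarizable continuum model of acetonitrile. A single-point evaluation on the same geometries yields a 31.0 kcal/mol barrier in electronic energy above the complex of the two partners at ωB97M-V/def2-TZVP//B3LYP-D3(BJ)/ma-def2-SVP (with p functions on hydrogen) in a conductor-like polarizable continuum model of acetonitrile. As to its position, the transition state comes at 50% of the stretch of the path in which the bonds change.

With the summit located, the question of sequence can be taken up. Carbon C6 is the shared atom of both changing bonds, so each bond's progress can be traced along one and the same coordinate. For the bond to fluorine, C6-F1 reaches half of its change at 42% of that stretch. For the bond to oxygen, O9-C6 reaches half of its change at 57% of that stretch. On the sequence as a whole, along the path C6-F1 changes before O9-C6.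

What remains is the product end of the stretch. There the points of interest are the same two contacts at C6: how close O9 now stands, and how distant F1 has become. Near the close of the stretch, at 97% of the stretch of the path in which the bonds change the electronic energy at B3LYP-D3(BJ)/ma-def2-SVP (with p functions on hydrogen) in a conductor-like polarizable continuum model of acetonitrile is 9.9 kcal/mol above the complex of the two partners, with O9-C6 at 1.53 Å (bond order 0.82), C6-F1 at 2.44 Å (0.04).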